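`C[CH:1](C)[S:3][S@@:8](C)=[O:9]`

Start at C1: two methyl groups and the hydrogen H1 sit on it, and it is bonded to the sulfur S3. Next to S3 stands S8, a stereocentre as drawn, bearing a methyl group and the oxygen O9, drawn with a double bond. The step as drawn: `C[CH:1](C)[S:3][S@@:8](C)=[O:9]>>C[C:1](C)=[S:3].C[S:8][OH:9]`. The step drawn here, read from left to right, is a syn elimination of a thiosulfinate over five centres, giving a thiocarbonyl compound and a sulfenic acid. The reactant `C[CH:1](C)[S:3][S@@:8](C)=[O:9]` is one molecule with two sulfurs joined, and it gives two molecules. At the saddle point the reacting atoms C1, S3, S8, O9 and H1 form a ring of five atoms. H1 passes from carbon to oxygen: H1-C1 breaks and H1-O9 forms. S3-S8 breaks, which separates the two halves. C1-S3 rises to a double bond in `C[C:1](C)=[S:3]`. S8-O9 drops to a single bond in `C[S:8][OH:9]`, where O9 now bears the former H1.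

Counted from the reactant at its lowest located minimum: electronic energies, gas phase, geometries from B3LYP-D3(BJ)/def2-SVP throughout. +1.9 kcal/mol: by so much this step's barrier moves from M06-2X/def2-TZVP, 27.4 kcal/mol, to ωB97M-V/def2-TZVP, 29.3 kcal/mol. In its class the 96 steps computed alike have a median move of +2.1 kcal/mol; between +1.8 kcal/mol and +2.2 kcal/mol fall eight of ten moves: this step lies inside that span. Take what M06-2X/def2-TZVP gives for the barrier of a next step computed alike, add the class's median, and the result estimates the ωB97M-V/def2-TZVP barrier within an allowance of 0.3 kcal/mol: in eight of ten cases or more a counted step stayed within the allowance. The bare distance between this step's two barriers is 1.9 kcal/mol; adding the median gives 29.5 kcal/mol and leaves 0.2 kcal/mol: within the allowance. The 96 steps counted include this step.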